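The question: which bonds change in the step `CCC(=O)C(C)(C)[C:3]#[CH:1].C[S:9][OH:7]>>CCC(=O)C(C)(C)[C:3](=[CH2:1])[S@:9](C)=[O:7]`, how far has each come at the transition state, and where does the step end on the energy scale?

The alkyne is terminal: C1 carries one hydrogen, and its neighbour C3 carries a quaternary carbon with two methyl groups and a ketone carbonyl, the ketone ending in an ethyl group. In the other molecule, S9 bears a methyl group and O7, and O7 bears H7. Partner A is `[CH:1]#[C:3]C(C)(C)C(=O)CC`, which bears C1 and C3, and partner B is `C[S:9][OH:7]`, which bears H7, O7 and S9. The step drawn here, read from left to right, is a syn addition of a sulfenic acid to an alkyne over five centres, giving the vinyl sulfoxide.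

Read from the drawing, C1-H7 and C3-S9 form and O7-H7 breaks. H7 passes from oxygen to the terminal carbon, sulfur attaches to the inner alkyne carbon, and the carbon-carbon triple bond is drawn double in the product. The sulfur-oxygen link is drawn double there as well. Three matters stay open. How long are these three bonds at the saddle point? Does the transfer of the hydrogen run as one motion with the attack at C3? Which partner gives up electrons?

The optimised saddle point has a single imaginary frequency of 944i cm-1 and C1-H7 at 1.43 Å and C3-S9 at 2.42 Å and O7-H7 at 1.17 Å at the transition state. Which bonds carry the motion through it? C1-H7 makes up 54% of the stretching of the three forming and breaking bonds in the imaginary mode, O7-H7 makes up 46% of the stretching of the three forming and breaking bonds in the imaginary mode, and C3-S9 makes up 1% of the stretching of the three forming and breaking bonds in the imaginary mode.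

The bond orders are of Wiberg's kind, in the IAO basis and the charges are IAO charges, at B3LYP-D3(BJ)/def2-SVP. How far has each bond travelled by this point? C1-H7 stands at 39% of its change in bond order at the transition state, C3-S9 stands at 44% of its change in bond order, and O7-H7 stands at 40% of its change in bond order. For the two bonds at the hydrogen, O7-H7 and C1-H7 are about equally far along at the transition state, and along the path O7-H7 and C1-H7 change together. On average the three forming and breaking bonds stand at 41% of their change in bond order at the transition state, and this is a central transition state. Along the path the bonds change in one stage, with a synchronicity of 0.96 at the transition state.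

Now the electrons. Which way does charge run between the partners? Partner B has given up 0.16 e of charge at the transition state, and partner A has taken up 0.16 e of charge at the transition state. The computed charges place 0.31 e on S9 at the reactant end of the path and 0.61 e on S9 at the transition state; on the alkyne side they place -0.24 e on C1 at the reactant end of the path and -0.36 e on C1 at the transition state. For the frontier orbitals, the gap from the HOMO of partner A to the LUMO of partner B at B3LYP-D3(BJ)/def2-SVP, 6.7 eV, is larger than the gap from the HOMO of partner B to the LUMO of partner A at B3LYP-D3(BJ)/def2-SVP, 5.5 eV.

How high is the climb, and where does it lead? The level is ωB97M-V/def2-TZVP//B3LYP-D3(BJ)/def2-SVP in the gas phase and the energies are given in electronic energy, unless something else is named; a barrier is counted from the separated molecules. The calculation gives an 11.6 kcal/mol barrier above the separated molecules, in electronic energy at ωB97M-V/def2-TZVP//B3LYP-D3(BJ)/def2-SVP in the gas phase. The step closes with a reaction energy of -29.8 kcal/mol between the separate, relaxed molecules of the two sides, in electronic energy at ωB97M-V/def2-TZVP//B3LYP-D3(BJ)/def2-SVP in the gas phase.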